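In `C[SiH:6](C)[CH2:7]/[CH:4]=[CH:2]/c1cccc(C#N)c1>>C[SiH:6](C)[C@@H:2](c1cccc(C#N)c1)[CH:4]=[CH2:7]`, the bond to be made is Si6-C2 and the bond to be broken is Si6-C7. The reactant is a silane whose silicon atom Si6 carries two methyl groups, one hydrogen and the methylene carbon C7. C7 is joined to C4, and C4 is joined by a double bond to C2, with C7 and the aromatic ring drawn on opposite sides of that double bond. C4 carries one hydrogen. C2 carries one hydrogen and a benzene ring, and this ring bears a cyano group meta to the point where C2 is attached. Silicon passes across the three-carbon chain, from the end carbon C7 to the other end carbon C2, with C4 between them. C7-C4 rises to a double bond, and C4-C2 drops to a single bond. In the product, C7 is the methylene end of a new vinyl group, and Si6 is bonded to C2 in place of C7. C2 now bears four different groups, silicon and the vinyl group among them, and is a stereocentre drawn as one enantiomer. The numbers of 33 reactions of our own computing, each, as drawn, a 1,3-silyl shift of an allylsilane, stand together on a card (a summary in numbers, counted over reactions of one class) of this reaction's class; without exception they start from an (E)- or (Z)-3-substituted allylsilane with three hydrogens on silicon, an (E)-3-substituted allyldimethylsilane, or an (E)-crotylsilane with two hydrogens and an aryl or tert-butyl group on silicon. At ωB97M-V/def2-TZVP//B3LYP-D3(BJ)/def2-SVP in the gas phase, all energies are electronic; a barrier counts from the minimum at the reactant end of the path. The barriers on the card centre on a median of 47.1 kcal/mol and, for eight of ten, stay between 45.4 kcal/mol and 49.9 kcal/mol. The card's test on itself: each member is left out in turn and given the median of the others; the mean absolute error is 1.8 kcal/mol, and 76% of the estimates lie within two kcal/mol. Estimated from the other members alone, this reaction's barrier is 47.2 kcal/mol. The calculation on this reaction itself puts the barrier at 46.8 kcal/mol. This reaction's barrier falls inside the span of eight of ten of the card's barriers. The estimate stands 0.4 kcal/mol too high, which is smaller than the 1.8 kcal/mol that the card errs by on the mean. At the saddle point, for Si6-C2 the card's middle eight tenths run from 2.29 Å to 2.40 Å, the card's estimate is 2.36 Å, the calculated length 2.39 Å; for Si6-C7 the card's middle eight tenths run from 2.33 Å to 2.49 Å, the card's estimate is 2.37 Å, the calculated length 2.50 Å.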